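Which bonds change in this step? Here it is: `[Pd:4]<-1([Br:3])(<-[CH:1](C(=O)OC)=[CH2:2]1)(<-[P:5](C)(C)C)[c:6]1c(cccc1)C(c1c(N)n(nc1C)C)=O>>[Pd:4]1<-2([Br:3])(<-[P:5](C)(C)C)<-[c]3(C(c4c(N)n(C)nc4C)=O)[c:6]2([CH2:2][C@@H:1]1C(OC)=O)cccc3`. As drawn, C6-C2 forms, Pd4-C2 breaks, C1-C2 drops from a double to a single bond, Pd4-C1 becomes a sigma bond and Pd4-C6 loosens. What happens here is an insertion of an alkene into a bond between palladium and an aryl carbon. Pd4 holds methyl acrylate side-on through C1-C2, with the ester on C1, and an aryl ring through C6; the ring carbon beside C6 carries a ketone, whose other side is a pyrazole ring with an amino group and methyl groups. The ligands of Pd4 at the start include trimethylphosphine and bromide. The origin of both energies and geometries is a neural network potential named OrbMol v2. On Pd4, C6 lies opposite Br3 at the start and C1 opposite P5 at the end; forms with the ligands rearranged were not examined. At the start the alkene already lies in the plane of the other ligands, and the cost of turning it from an upright form is not counted. The ring that moved stays on Pd4 at the end, side-on through C6 and its neighbour.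

The forecaster was given the structures, the type of step, the method and a remark on the start, and no number. The forecaster reasoned that the alkene already stood beside C6 in the plane, with bromide opposite C6 and the phosphine opposite the alkene, so the barrier would be that of migration alone, with no rotation or ligand exchange to pay for. It judged that the electron-poor acrylate held on through back-donation, and that the strongly donating phosphine opposite both helped and weakened that hold, leaving the start without deep stabilisation. It took the ester to keep the metal on C1 and to send the aryl to the unhindered terminal C2. It weighed a neutral bromide complex, less electrophilic than a cationic one, against two aids: the release of the aryl's strong pull on the bond opposite, and the acyl group turning the ring out of the plane, whose bulk it counted as mild. For the end it saw a new carbon-carbon sigma bond and a kept metal-alkyl bond, but only weak side-on contact with the ring and some ring strain, so it settled on moderate exothermicity. At the saddle point it pictured C6 still bonded to Pd4 while migrating, with that bond only slightly stretched.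

OrbMol v2 aims to copy ωB97M-V/def2-TZVPD; a small network trained at this level on similar steps corrected its electronic energies. Start with the energies. Barriers are counted from the starting minimum, in gas-phase electronic energy. The step passes through a saddle point 15.7 kcal/mol above the start. A single starting conformer stands behind the barrier. On the barrier the forecaster gave 15.0 kcal/mol, which is 0.7 kcal/mol too low. The calculation also gives a barrier that comes to 14.4 kcal/mol for the way back. The end lies 1.3 kcal/mol above the start. The guess of -13.0 kcal/mol for end minus start ended up 14.3 kcal/mol too low.

Now the geometry. C6-C2 is 2.78 Å before the step, 1.92 Å in the transition state and 1.52 Å after the step. The guess for C6-C2 at the saddle, 2.05 Å, turned out 0.13 Å too long. Pd4-C6 goes from 2.02 Å before the step to 2.14 Å in the transition state. On Pd4-C6 at the saddle the forecaster said 2.10 Å, which is 0.04 Å too short. Pd4-C2 moves from 2.39 Å before the step to 2.34 Å at the transition state and to 2.68 Å after the step. Pd4-C1 is 2.11 Å in the transition structure and 2.07 Å after the step. C1-C2 is 1.35 Å before the step, 1.43 Å in the transition state and 1.52 Å after the step. The remaining contacts complete the picture. Pd4-Br3 moves from 2.56 Å through 2.48 Å in the transition structure to 2.44 Å. Pd4-P5 is 2.26 Å before the step, 2.32 Å in the transition structure and 2.38 Å after the step. Just this one step of the cycle was computed.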